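`CO[CH:1]=[C:9]=O.COC(C)=[C:8]=[O:5]`

Which bonds have to be made and which have to be broken between C1, C8, C9 and O5 in `CO[CH:1]=[C:9]=O.COC(C)=[C:8]=[O:5]>>CO/C(C)=[C:8]1\[C@@H:1](OC)[C:9](=O)[O:5]1`? The step drawn here, read from left to right, is a [2+2] cycloaddition of two ketenes to a 4-alkylidene beta-lactone (the diketene type).

Take the two molecules in turn. The left-hand one, `CO[CH:1]=[C:9]=O`, is a ketene whose terminal carbon C1 bears one hydrogen and one methoxy group. C1 is doubly bonded to C9, and C9 is doubly bonded to an oxygen atom that carries no label. The right-hand one, `COC(C)=[C:8]=[O:5]`, is a ketene as well. Its terminal carbon has no label and bears a methoxy group and a methyl group. That carbon is doubly bonded to C8, and C8 is doubly bonded to O5.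

So what changes between these atoms? Two bonds form. C1-C8 joins the terminal carbon of the left-hand ketene to the central carbon of the right-hand one. C9-O5 joins the central carbon of the left-hand ketene to the oxygen of the right-hand one. C1-C9 drops to a single bond, and C8-O5 drops to a single bond. Does any pair of atoms come apart? No: both of those pairs stay bonded.

What is new in the product, `CO/C(C)=[C:8]1\[C@@H:1](OC)[C:9](=O)[O:5]1`? A four-membered ring runs from C1 to C8, on to O5, on to C9 and back to C1. O5 is now the ring oxygen, C9 is a ring carbonyl carbon that keeps its unlabelled oxygen, C8 bears the exocyclic double bond to the carbon with the methoxy and methyl groups, and C1 is a stereocentre with its hydrogen and its methoxy group.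

Counted from the separated molecules; in this class two molecules meet at the saddle point; all at B3LYP-D3(BJ)/def2-SVP in the gas phase, the geometries and harmonic frequencies too. Zero-point energy is what a molecule's vibrations keep at absolute zero; a barrier takes in its change from starting point to saddle point. 4.4 kcal/mol in electronic energy, 5.7 kcal/mol with zero-point energy: a correction of +1.3 kcal/mol. 272 reactions of the class are counted: their median correction is +1.3 kcal/mol, and four of five run from +0.8 kcal/mol to +1.9 kcal/mol. A margin of 0.6 kcal/mol around the electronic barrier plus 1.3 kcal/mol took in at least four in five of these reactions: keep it for a further reaction. For this reaction the sum is 5.7 kcal/mol, the computed barrier 5.7 kcal/mol: a gap of 0.0 kcal/mol, inside the margin.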